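`C1CCC(/[CH:8]=[CH:3]\[CH2:5][O:9][C:7]#[N:2])C1>>C1CCC([C@@H:8]([N:2]=[C:7]=[O:9])[CH:3]=[CH2:5])C1`

`CCC/[CH:8]=[CH:3]\[CH2:5][O:9][C:7]#[N:2]>>CCC[C@H:8]([CH:3]=[CH2:5])[N:2]=[C:7]=[O:9]`

The pair shown is made of two reactions of a single class: from left to right as drawn, a [3,3]-sigmatropic rearrangement of an allylic cyanate or thiocyanate to an isocyanate or isothiocyanate each time.

The single change between the two structures is the group on C8: a cyclopentyl ring, attached through one of its five carbons, in the cyclopentyl member, and an unbranched propyl chain in the propyl member. On the left-hand side of each reaction stands an allylic cyanate. There C8 is doubly bonded to C3, C3 is joined to the methylene carbon C5, and C5 carries O9, which is attached to the cyano carbon C7, itself triply bonded to N2. On the right-hand side stands an isocyanate, with the nitrogen N2 on C8 and a vinyl group made of C3 and the terminal carbon C5. For both members, N2-C8 forms and O9-C5 breaks. C5-C3 rises to a double bond, and C3-C8 drops to a single bond. C7-O9 rises to a double bond, and N2-C7 changes from a triple bond to a double bond. The varied group sits directly on C8, an atom whose bonds change, on both sides: on an alkene carbon at the left, and at the right on a saturated carbon that also carries N2, C3 and one hydrogen.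

Lower means further towards the negative; at 1.0 kcal/mol or less apart, two reaction energies are too close to call; right-hand side less left-hand side, taken between the reactant and the product, each at its lowest located minimum: that is either member's reaction energy; the structures of reactants and products were optimised once, at B3LYP-D3(BJ)/def2-SVP, and their harmonic frequencies come from that level too; what is compared throughout is the reaction energy at B3LYP-D3(BJ)/def2-SVP in the gas phase; in the free energies the temperature is 298.15 K and each molecule is an ideal gas at 1 atm. In electronic energy the reaction energy of the cyclopentyl member is -30.2 kcal/mol and that of the propyl member -29.9 kcal/mol: too close to call, the difference being 0.3 kcal/mol. Taken in free energy, the reaction energy is -28.6 kcal/mol in the cyclopentyl member's case and -30.2 kcal/mol in the propyl member's, so that the propyl member lies 1.6 kcal/mol lower. Subtracting the cyclopentyl member's reaction energy from the propyl member's gives the energy of a formal exchange: the propyl member's reaction forwards, the cyclopentyl member's backwards. As the kind of energy changes, the cyclopentyl member's reaction energy shifts by +1.6 kcal/mol, the propyl member's by -0.3 kcal/mol; the difference reads +0.3 kcal/mol in electronic energy and -1.6 kcal/mol in free energy and so changes by 1.9 kcal/mol. For this class the count runs over 205 pairs, which draw on 147 reactions: this change of the kind of energy shifts a reaction energy by 0.6 kcal/mol and the difference within a pair by 0.7 kcal/mol, median sizes; in eight pairs out of ten the difference changes by at most 1.3 kcal/mol; 151 pairs can be ranked in electronic energy, and in free energy the ranking is unchanged in 121, reversed in none and lost, as too close, in 30; this pair was itself counted. If the pair is a new one of this class, take the difference as it stands in electronic energy and use that value in free energy: eight pairs out of ten stay within 1.3 kcal/mol; the ranking is kept in 121 of 151 ranked pairs; single reaction energies are shifted no more than differences in this class: 0.6 kcal/mol against 0.7 kcal/mol in the median; the 1.3 kcal/mol reflects how the differences scatter, not how accurate the harmonic treatment is. This pair: a change of 1.9 kcal/mol in the difference, outside the 1.3 kcal/mol that covers eight pairs in ten; in electronic energy no lower member can be named, while in free energy the propyl member lies lower.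

How often such an estimate holds was counted on some computed cases of the class; for further cases it may hold less often.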